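Bonds to track, reading off `CO[C:5]1=[C:2](OC(C)(C)C)[CH2:8][N:3]=[N:7][CH2:1]1>>CO[C:5]([C:2](OC(C)(C)C)=[CH2:8])=[CH2:1].[N:3]#[N:7]`: C8-N3 and C1-N7 are the two that break. The step drawn here, read from left to right, is a retro-Diels-Alder loss of dinitrogen from a 3,6-dihydropyridazine to a diene. Left side, one molecule: a six-membered ring of four carbons and two nitrogens, holding one nitrogen-nitrogen double bond and one carbon-carbon double bond. The breaking bonds tie the nitrogen pair to the two methylene carbons, N3 to C8 and N7 to C1. The ring's carbon-carbon double bond is C2-C5; C2 carries a tert-butoxy group and C5 a methoxy group, each attached through oxygen. Right side, two molecules, with the ring gone. One is dinitrogen, made of N3 and N7, where N7-N3 rises to a triple bond. The other is the open-chain diene, its four-carbon backbone running C8, C2, C5, C1. In it C8-C2 rises to a double bond, C5-C1 rises to a double bond, and C2-C5 drops to a single bond. C8 and C1 are now the diene's two methylene ends, C2 and C5 its inner carbons. For both reaction energies the reactant side's energy is taken off the product side's: a difference between the separate, relaxed molecules of the two sides; geometries, harmonic frequencies and energies are all computed at B3LYP-D3(BJ)/def2-SVP in the gas phase; the class is one in which one molecule becomes two. The correction of this step is -3.7 kcal/mol: its reaction energy is -36.0 kcal/mol in electronic energy and -39.7 kcal/mol with zero-point energy. The correction is a change in zero-point energy, the energy that every vibration keeps even at absolute zero: one molecule ends as two, so some vibrations have turned into free motion, and the product side holds less zero-point energy. For the 8,144 computed steps of whatever class in which one molecule becomes two, the largest with 24 non-hydrogen atoms, the corrections centre on a median of -3.8 kcal/mol, with four in five between -5.0 kcal/mol and -2.4 kcal/mol; a step of an unknown class can go by this: take 3.8 kcal/mol off its electronic reaction energy, give or take 1.4 kcal/mol. In this class by itself 345 steps are counted: a median correction of -4.0 kcal/mol, with four in five from -4.3 kcal/mol to -3.7 kcal/mol; this step lies at the upper end of that range. The reaction energy with zero-point energy of a further step of this class is estimated by its electronic reaction energy less 4.0 kcal/mol, the margin being 0.3 kcal/mol, that range's farthest reach from its median; a margin here is on the correction alone, not on the reaction energy's own accuracy. Here the rule by the count of molecules yields -39.8 kcal/mol and the calculation -39.7 kcal/mol: a gap of 0.1 kcal/mol, inside that rule's margin of 1.4 kcal/mol. Worked with the class's median, -36.0 kcal/mol less 4.0 kcal/mol comes to -40.0 kcal/mol, 0.3 kcal/mol from the computed -39.7 kcal/mol, inside the class's margin of 0.3 kcal/mol; here the coarser rule comes nearer. On the same geometries the more reliable ωB97M-V/def2-TZVP gives this step an electronic reaction energy of -41.5 kcal/mol.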